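The bonds to be made and broken stand in `C[CH2:9][C@@H:8](CC(F)(F)F)[N+:5](C)(C)[O-:6]>>C/[CH:9]=[CH:8]/CC(F)(F)F.C[N:5](C)[OH:6]`: H9-O6 forms, while H9-C9 and C8-N5 break. The step drawn here, read from left to right, is a Cope elimination. The reactant `C[CH2:9][C@@H:8](CC(F)(F)F)[N+:5](C)(C)[O-:6]` is an amine oxide. N5 carries two methyl groups, C8 and O6, with a formal positive charge on N5 and a formal negative charge on O6. C8 is a stereocentre, drawn with a defined configuration, and bears one hydrogen, C9 and a methylene group that ends in a trifluoromethyl group. C9 is a methylene carbon, holding H9, a second hydrogen and a methyl group. O6 is linked through N5 and C8 to C9, the carbon that holds H9. H9 passes from C9 to O6, and C8 parts from N5. C9-C8 rises to a double bond. The alkene `C/[CH:9]=[CH:8]/CC(F)(F)F` has this double bond drawn trans, with the methyl group on C9 and the methylene group on C8 at opposite sides. The other product, `C[N:5](C)[OH:6]`, is a hydroxylamine in which neither N5 nor O6 bears a formal charge. Every barrier is taken from the reactant at its lowest located minimum; every barrier here is an electronic energy at B3LYP-D3(BJ)/def2-SVP; the geometries are those optimised in the gas phase, and a solvent model enters by single-point energies on them. In the gas phase this step's barrier is 17.3 kcal/mol; in a conductor-like polarizable continuum model of toluene it is 19.6 kcal/mol, and the shift is +2.3 kcal/mol. With 86 steps of this class counted, a median shift of +2.4 kcal/mol is found, and a span of +1.5 kcal/mol to +3.0 kcal/mol for eight of ten; this step, itself counted, lies within that span. For a further step that belongs to this class, the barrier in the gas phase plus 2.4 kcal/mol serves as the estimate of the one in the conductor-like model of toluene; the margin on that is 0.9 kcal/mol, the span's greatest distance from the median; such a margin leaves the continuum model's own error aside. Carried out on this step, the rule gives 17.3 kcal/mol plus 2.4 kcal/mol, that is 19.7 kcal/mol, and the calculation in the conductor-like model of toluene has 19.6 kcal/mol; the two lie 0.1 kcal/mol apart, inside the margin; without the 2.4 kcal/mol of the rule the gap is 2.3 kcal/mol. With the geometries unchanged, a better level, ωB97M-V/def2-TZVP, gives this step a gas-phase barrier of 26.7 kcal/mol.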